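`CO/[CH:4]=[CH:7]/C#N.FC(F)(F)[C:10](=[O:8])[O:1][OH:5]`

The reacting double bond joins C4 and C7. C4 carries a methoxy group and C7 a cyano group, and each of the two carbons also bears one hydrogen. In the peracid, C10 bears a trifluoromethyl group, the carbonyl oxygen O8 and the peroxide oxygen O1, and O1 is bonded to O5, which carries the proton H5. The reaction as drawn is `CO/[CH:4]=[CH:7]/C#N.FC(F)(F)[C:10](=[O:8])[O:1][OH:5]>>CO[C@H:4]1[C@H:7](C#N)[O:5]1.FC(F)(F)[C:10]([OH:8])=[O:1]`. As drawn, from left to right, this step is an epoxidation of an alkene by a peracid (the Prilezhaev reaction). The drawn structures show that C4-O5 and C7-O5 form and that O5-O1 breaks. H5 passes from O5 to O8, so O5-H5 breaks and H5-O8 forms.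

The forecaster reasoned that O5 would be electrophilic and, mistakenly, that the methoxy group would make C4 nucleophilic, when in fact it makes the far carbon, C7, nucleophilic. On that mistaken premise, the first contact should fall between C4 and O5. C4-O5 should begin to form first, and O5-O1 should stretch only once that contact is well developed. The proton shift to O8 and the closure onto C7 should trail behind, and that trailing should make the path read as two stages through one barrier. The forecaster argued that the trifluoromethyl group would make the peracid a powerful oxygen donor and its proton very mobile. That should keep the barrier low in spite of the cyano group, which would drain the double bond. The forecaster thought that the weak peroxide bond and the strongly downhill change would put the transition state early.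

The level is B3LYP-D3(BJ)/def2-SVP in the gas phase and the energies are given in electronic energy, unless something else is named; a barrier is counted from the complex of the two partners. Likewise, by bond order is meant the Wiberg bond order in the IAO basis, by charge the IAO charge. The atom to watch on the climb is O5: at 24% of the stretch of the path in which the bonds change the electronic energy at B3LYP-D3(BJ)/def2-SVP in the gas phase is 18.2 kcal/mol above the complex of the two partners, with C4-O5 at 2.40 Å (bond order 0.11), C7-O5 at 2.05 Å (0.28), H5-O8 at 1.71 Å (0.12), O5-H5 at 1.00 Å (0.74), O5-O1 at 1.79 Å (0.57).

Where does the transition state lie? The transition state comes at 31% of the stretch of the path in which the bonds change. The blind forecast that the transition state would be early holds: judged by how far the bond changes have come, the transition state is early. The climb to it comes to a barrier of 18.9 kcal/mol in electronic energy above the complex of the two partners at B3LYP-D3(BJ)/def2-SVP in the gas phase, and beside it stands a barrier of 28.2 kcal/mol in electronic energy above the complex of the two partners at ωB97M-V/def2-TZVP//B3LYP-D3(BJ)/def2-SVP in the gas phase. The blind forecast of 14.0 kcal/mol for the barrier in electronic energy above the complex of the two partners at B3LYP-D3(BJ)/def2-SVP in the gas phase was 4.9 kcal/mol too low.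

Do the bonds change together or one after the other? The blind forecast that C4-O5 would change before O5-O1 along the path does not hold: along the path O5-O1 changes before C4-O5. At the transition state, O5-O1 is further along than C4-O5. For the forming bonds at O5, C7-O5 is half changed at 36% of the stretch of the path in which the bonds change, and C4-O5 is half changed at 77% of that stretch. The blind forecast that the closure onto C7 would trail behind C4-O5 does not hold. For the proton H5, along the path H5-O8 and O5-H5 change together. The overall shape of the path is the next matter. The blind forecast that the path would run in two stages does not hold: the path runs in one stage.

The atoms to watch now are H5 and C4: at 97% of the stretch of the path in which the bonds change the electronic energy at B3LYP-D3(BJ)/def2-SVP in the gas phase is 22.7 kcal/mol below the complex of the two partners, with C4-O5 at 1.78 Å (bond order 0.63), C7-O5 at 1.39 Å (0.96), H5-O8 at 1.00 Å (0.70), O5-H5 at 1.62 Å (0.15), O5-O1 at 2.47 Å (0.01). The point at 97% of that stretch is not the path's end: its energy stands 25.9 kcal/mol above the minimum at the product end of the path. The calculation gives a reaction energy in electronic energy between the minima at the two ends of the path at B3LYP-D3(BJ)/def2-SVP in the gas phase that comes to -48.6 kcal/mol.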